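How high is the barrier of the step `CC[N:3]=[N+:5]=[N-:7].CCCC[C:6]#[CH:2]>>CCCC[c:6]1[n:7][n:5][n:3](CC)[cH:2]1`, and which number can carry that name?

An ethyl group sits on N3 of the azide `CC[N:3]=[N+:5]=[N-:7]`, and N7 stands at the far end of the same chain. In the alkyne `[CH:2]#[C:6]CCCC`, a butyl chain sits on C6 and C2 carries a hydrogen. The new bonds are N3-C2 and N7-C6. The product `CCCCc1cn(CC)nn1` holds a ring of five atoms. As drawn, from left to right, this step is a 1,3-dipolar cycloaddition of an azide to an alkyne.

The forecaster reasoned that neither partner was activated. It thought the ethyl group on N3 a plain alkyl group. The forecaster argued that the butyl chain on C6 offered no conjugation to the alkyne. The forecaster inferred that the step should be sluggish. The forecaster also reasoned that two pi bonds would be traded for two new carbon-nitrogen bonds. It expected the new ring to bring a further stabilization. The whole step should therefore be exothermic.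

The barrier needs a convention first. Unless something else is named, an energy here is an electronic energy at ωB97M-V/def2-TZVP on geometries from B3LYP-D3(BJ)/def2-SVP in the gas phase and a barrier is counted from the separated molecules. The calculation yields a barrier that comes to 20.2 kcal/mol in electronic energy above the separated molecules at ωB97M-V/def2-TZVP//B3LYP-D3(BJ)/def2-SVP in the gas phase. The blind forecast of 26.0 kcal/mol for the barrier in electronic energy above the separated molecules at ωB97M-V/def2-TZVP//B3LYP-D3(BJ)/def2-SVP in the gas phase lies 5.8 kcal/mol over the calculated value.

That figure is the bare electronic energy, and the other kinds of energy come next. Zero-point energy is the vibrational energy that a molecule keeps even in its lowest vibrational state, and the bare electronic energy leaves it out. With that term included, the step has a barrier that comes to 20.7 kcal/mol in electronic energy with zero-point energy above the separated molecules at ωB97M-V/def2-TZVP//B3LYP-D3(BJ)/def2-SVP in the gas phase. Enthalpy brings a barrier that comes to 20.4 kcal/mol in enthalpy above the separated molecules at ωB97M-V/def2-TZVP//B3LYP-D3(BJ)/def2-SVP in the gas phase. Free energy gives a barrier that comes to 32.3 kcal/mol in free energy (harmonic, 1 atm) above the separated molecules at ωB97M-V/def2-TZVP//B3LYP-D3(BJ)/def2-SVP in the gas phase. The treatment of the low modes then leads to a barrier that comes to 33.4 kcal/mol in free energy (low modes after Grimme, 1 atm) above the separated molecules at ωB97M-V/def2-TZVP//B3LYP-D3(BJ)/def2-SVP in the gas phase.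

The standard state is the last choice among the kinds of energy. The harmonic treatment now has a barrier that comes to 30.4 kcal/mol in free energy (harmonic, 1 M) above the separated molecules at ωB97M-V/def2-TZVP//B3LYP-D3(BJ)/def2-SVP in the gas phase. The low-mode treatment ends at a barrier that comes to 31.6 kcal/mol in free energy (low modes after Grimme, 1 M) above the separated molecules at ωB97M-V/def2-TZVP//B3LYP-D3(BJ)/def2-SVP in the gas phase.

All of these figures start from the separated molecules. The two partners also meet in a complex at the reactant end of the path, and that minimum is a starting point of its own. From that minimum the saddle point stands at a barrier that comes to 23.0 kcal/mol in electronic energy above the complex of the two partners at ωB97M-V/def2-TZVP//B3LYP-D3(BJ)/def2-SVP in the gas phase. The free energy with the low-mode treatment gives a barrier that comes to 24.9 kcal/mol in free energy (low modes after Grimme, 1 M) above the complex of the two partners at ωB97M-V/def2-TZVP//B3LYP-D3(BJ)/def2-SVP in the gas phase.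

Now to where the step leads. The step has a reaction energy of -75.0 kcal/mol in electronic energy between the separate, relaxed molecules of the two sides at ωB97M-V/def2-TZVP//B3LYP-D3(BJ)/def2-SVP in the gas phase. The blind forecast of -60.0 kcal/mol for the reaction energy in electronic energy between the separate, relaxed molecules of the two sides at ωB97M-V/def2-TZVP//B3LYP-D3(BJ)/def2-SVP in the gas phase lies 15.0 kcal/mol over the calculated value. The path has a reaction energy of -71.7 kcal/mol in electronic energy between the minima at the two ends of the path at ωB97M-V/def2-TZVP//B3LYP-D3(BJ)/def2-SVP in the gas phase.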